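On seeing these structures, the forecaster thought of one hydrogen moving within a single molecule: `C/[C:2]([CH3:1])=[C:4](\c1ccc(C#N)cc1)[CH:8]=[O:5]>>C[C:2](=[CH2:1])/[C:4](c1ccc(C#N)cc1)=[CH:8]\[OH:5]`.

As drawn, from left to right, this step is a [1,5] sigmatropic shift of hydrogen from a methyl group, cis to the carbonyl group, to the oxygen of an enone or enal, giving a dienol.

I read the drawing atom by atom. C1 is a methyl carbon on C2. C2 is double-bonded to C4. C4 carries the aryl ring with its cyano group, and it also carries C8. C8 is the aldehyde carbon, double-bonded to O5. H1 leaves C1 and ends on O5. So H1-C1 breaks and H1-O5 forms. C1-C2 rises to a double bond. C2-C4 drops to a single bond. C4-C8 rises to a double bond. C8-O5 drops to a single bond.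

Now I follow the forecast. The forecaster mistook the methyl group, which is in fact allylic, for an unactivated one, and so reasoned that a strong carbon-hydrogen bond would have to stretch a long way before the new oxygen-hydrogen bond paid it back. It also expected the cyclic arrangement to force the angle at the hydrogen away from linear. The forecaster judged both of these costly. It expected the step to run uphill, with the aldehyde the more stable side. An uphill step of this kind should have its transition state displaced toward the product. The forecaster concluded that the transition state would be late. It expected a well-stretched carbon-hydrogen bond and a fairly short oxygen-hydrogen bond at that point.

That is the forecast. I turn to the calculation, and I need an energy. Unless something else is named, barriers are counted from the minimum at the reactant end of the path and given in electronic energy, in the gas phase, at ωB97M-V/def2-TZVP//B3LYP-D3(BJ)/def2-SVP.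

The climb comes first. The calculation gives a barrier of 28.3 kcal/mol in electronic energy above the minimum at the reactant end of the path at ωB97M-V/def2-TZVP//B3LYP-D3(BJ)/def2-SVP in the gas phase. The blind forecast of 39.0 kcal/mol for the barrier in electronic energy above the minimum at the reactant end of the path at ωB97M-V/def2-TZVP//B3LYP-D3(BJ)/def2-SVP in the gas phase proved 10.7 kcal/mol too high.

I fix the other end of the profile. Next comes a reaction energy of 6.2 kcal/mol in electronic energy between the minima at the two ends of the path at ωB97M-V/def2-TZVP//B3LYP-D3(BJ)/def2-SVP in the gas phase.

Now the saddle point itself. It has a single imaginary frequency of 1732i cm-1. The path runs in one stage. Of the stretching of the two forming and breaking bonds in the imaginary mode, H1-C1 makes up 46%.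

I take the breaking bond now. The reactant has H1-C1 measuring 1.10 Å at the reactant end of the path. The optimised saddle point has H1-C1 measuring 1.38 Å at the transition state. The forecast of 1.40 Å for H1-C1 proved 0.02 Å too long, which counts as a hit.

I move to the oxygen side. The same structure has H1-O5 measuring 1.25 Å. The forecast of 1.25 Å for H1-O5 proved exactly right, which counts as a hit. The far end has H1-O5 measuring 0.97 Å at the product end of the path.

Distances are done. I still want to know how far the electrons have moved. By bond order is meant the Wiberg bond order in the IAO basis, by charge the IAO charge, at B3LYP-D3(BJ)/def2-SVP.

I check the travelling atom. The path opens with H1 with a charge of 0.16 e at the reactant end of the path, and the saddle point has H1 with a charge of 0.27 e at the transition state. The carbon it leaves comes next. The path opens with C1 with a charge of -0.39 e at the reactant end of the path, and the saddle point has C1 with a charge of -0.45 e at the transition state.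

The carbon skeleton and the oxygen come now. The saddle point carries a C1-C2 bond order of 1.39 and a C4-C8 bond order of 1.36. Beside them stand a C2-C4 bond order of 1.30 and a C8-O5 bond order of 1.45.

Last, I return to the two bonds to hydrogen. The saddle point carries an H1-O5 bond order of 0.41 and an H1-C1 bond order of 0.43. H1-O5 has made 50% of its change in bond order. H1-C1 has made 55% of its change in bond order. H1-C1 and H1-O5 are about equally far along at the transition state, with a synchronicity of 0.96 at the transition state. The two forming and breaking bonds have made 53% of their change in bond order on average at the transition state. The blind forecast that the transition state would be late does not hold: the transition state is central.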